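We start with what sits on the reacting atoms, and we draw the dipole `CC[N+:9](=[CH2:8])[O-:3]` and the alkene `CO/[CH:1]=[CH:7]/C` side by side. In the dipole, N9 is the middle atom, and it carries a formal positive charge and an ethyl group. One end of the dipole is C8, a methylene end with a double bond to N9. The other end is O3, singly bonded to N9 and carrying a formal negative charge. On the alkene, C1 and C7 share the double bond. C1 bears a methoxy group and one hydrogen, while C7 bears a methyl group and one hydrogen. Each molecule offers two reacting atoms, and we can pair them in two ways.

One pairing we write as `CC[N+:9](=[CH2:8])[O-:3].CO/[CH:1]=[CH:7]/C>>CC[N:9]1[CH2:8][C@@H:7](C)[C@H:1](OC)[O:3]1`. Here C8-C7 forms and O3-C1 forms, while C8-N9 drops to a single bond and C7-C1 drops to a single bond. The methyl-bearing carbon ends up bonded to the carbon of the dipole. The other pairing is `CC[N+:9](=[CH2:8])[O-:3].CO/[CH:1]=[CH:7]/C>>CC[N:9]1[CH2:8][C@@H:1](OC)[C@H:7](C)[O:3]1`. Here C8-C1 forms and O3-C7 forms, and the methyl-bearing carbon ends up bonded to the oxygen of the dipole. Each pairing goes by two names, exo or endo, with methyl as the reference group. That gives us four paths: the exo and the endo methyl-bearing carbon at carbon path, and the exo and the endo methyl-bearing carbon at oxygen path. On each of them the reacting atoms form a ring of five atoms at the transition state.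

What would one expect from the structures alone? The forecaster reasoned that the methoxy group would make the alkene electron rich and polarize it. It expected C7 to carry the larger share of the occupied orbital that donates into the dipole. That carbon should then bond to C8, the small electrophilic end. O3 should bond to C1 because C1 already bears an oxygen and could best stabilize a partial positive charge. The forecaster expected that both paths with the methyl-bearing carbon at carbon would have lower barriers than the two at oxygen. The forecaster argued that C8 has no substituent and that little would be gained by the endo approach. The exo path should be slightly easier in each orientation. The endo path with the methyl-bearing carbon at oxygen should be highest since it would join the mismatched polarity to the endo shape.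

Now the four barriers. Unless something else is named, an energy here is an electronic energy at ωB97M-V/def2-TZVP on geometries from B3LYP-D3(BJ)/def2-SVP in the gas phase and a barrier is counted from the separated molecules. The blind forecast that the barriers would rise in the order the exo methyl-bearing carbon at carbon path, the endo methyl-bearing carbon at carbon path, the exo methyl-bearing carbon at oxygen path and the endo methyl-bearing carbon at oxygen path does not hold: in rising order of the barrier in electronic energy above the separated molecules at ωB97M-V/def2-TZVP//B3LYP-D3(BJ)/def2-SVP in the gas phase: the endo methyl-bearing carbon at carbon path, 11.9 kcal/mol; the exo methyl-bearing carbon at carbon path, 14.4 kcal/mol; the exo methyl-bearing carbon at oxygen path, 15.7 kcal/mol; the endo methyl-bearing carbon at oxygen path, 20.6 kcal/mol.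

How far have the new bonds come at each saddle point? Bond orders are Wiberg bond orders in the IAO basis, at B3LYP-D3(BJ)/def2-SVP. We begin with the exo structure of the carbon pairing, and the optimised saddle point shows 2.13 Å for C8-C7 and 2.21 Å for O3-C1 at the transition state of the exo methyl-bearing carbon at carbon path. C8-C7 stands at 43% of its change in bond order, and O3-C1 stands at 31% of its change in bond order. The transition state of the exo methyl-bearing carbon at carbon path is early.

On the endo side of this pairing we find 2.09 Å for C8-C7 and 2.24 Å for O3-C1 at the transition state of the endo methyl-bearing carbon at carbon path. C8-C7 stands at 43% of its change in bond order, and O3-C1 stands at 28% of its change in bond order. The transition state of the endo methyl-bearing carbon at carbon path is early.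

Across the fork, the exo saddle point has 2.11 Å for C8-C1 and 2.18 Å for O3-C7 at the transition state of the exo methyl-bearing carbon at oxygen path. C8-C1 stands at 42% of its change in bond order, and O3-C7 stands at 34% of its change in bond order. The transition state of the exo methyl-bearing carbon at oxygen path is early.

The remaining saddle point has 2.12 Å for C8-C1 and 2.08 Å for O3-C7 at the transition state of the endo methyl-bearing carbon at oxygen path. C8-C1 stands at 44% of its change in bond order, and O3-C7 stands at 39% of its change in bond order. The transition state of the endo methyl-bearing carbon at oxygen path is central.

We set the two paths of the carbon pairing against each other. The endo methyl-bearing carbon at carbon path is favoured over the exo methyl-bearing carbon at carbon path, of the paths computed. In the calculation, the barrier in electronic energy above the separated molecules at ωB97M-V/def2-TZVP//B3LYP-D3(BJ)/def2-SVP in the gas phase of the exo methyl-bearing carbon at carbon path lies 2.5 kcal/mol above that of the endo methyl-bearing carbon at carbon path. We then look across the fork. There, the barrier in electronic energy above the separated molecules at ωB97M-V/def2-TZVP//B3LYP-D3(BJ)/def2-SVP in the gas phase of the endo methyl-bearing carbon at carbon path lies 3.8 kcal/mol below that of the exo methyl-bearing carbon at oxygen path. For the two endo paths, the barrier in electronic energy above the separated molecules at ωB97M-V/def2-TZVP//B3LYP-D3(BJ)/def2-SVP in the gas phase of the endo methyl-bearing carbon at oxygen path lies 8.7 kcal/mol above that of the endo methyl-bearing carbon at carbon path.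

We turn to the reaction energies. In rising order of the reaction energy in electronic energy between the separate, relaxed molecules of the two sides at ωB97M-V/def2-TZVP//B3LYP-D3(BJ)/def2-SVP in the gas phase: the endo methyl-bearing carbon at carbon path, -39.3 kcal/mol, and the exo methyl-bearing carbon at carbon path, -39.3 kcal/mol, about the same; the endo methyl-bearing carbon at oxygen path, -33.2 kcal/mol, and the exo methyl-bearing carbon at oxygen path, -33.2 kcal/mol, about the same. Does the reaction energy go along with the barrier here? Among the four paths, in every pair that differs in both, the lower barrier in electronic energy above the separated molecules at ωB97M-V/def2-TZVP//B3LYP-D3(BJ)/def2-SVP in the gas phase goes with the lower reaction energy between the separate, relaxed molecules of the two sides; in two further pairs the barrier differs though the reaction energy does not.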